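The bonds to be made and broken can be read from the labelled reaction `O=[S@:9]1[O:8][CH2:4][CH:6]=[CH:3][C@@H:1]1c1ccc(F)cc1>>O=[S:9]=[O:8].Fc1ccc(/[CH:1]=[CH:3]/[CH:6]=[CH2:4])cc1`. As drawn, from left to right, this step is a retro-hetero-Diels-Alder loss of sulfur dioxide from a sultine to a diene.

Two single bonds have to go: C1-S9 breaks and C4-O8 breaks. No bond joins two atoms that were unconnected on the left; each new bond on the right is a second bond between atoms already joined. C1-C3 rises to a double bond, C6-C4 rises to a double bond and O8-S9 rises to a double bond, while C3-C6 drops to a single bond.

The left side is one molecule, a six-membered ring made of S9, O8, C4, C6, C3 and C1 in that order. S9 carries a second oxygen outside the ring, doubly bonded to sulfur, and its configuration is drawn as defined. C4 is a methylene carbon. C1 carries one hydrogen and a para-fluorophenyl group, and its configuration is drawn as defined too.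

The right side is two molecules. One is sulfur dioxide, built from S9, O8 and the outer oxygen. The other is an open-chain diene running C1, C3, C6, C4, with a methylene end at C4 and the para-fluorophenyl group on C1. The C1-C3 double bond is drawn trans, and neither C1 nor sulfur is a stereocentre on this side.

The geometries, the harmonic frequencies and the energies all come from one level, B3LYP-D3(BJ)/def2-SVP in the gas phase; throughout this class one molecule becomes two; a reaction energy here is the product side's energy less the reactant side's, taken between the separate, relaxed molecules of the two sides; free energies are for ideal gases at 298.15 K, each species at 1 atm. A correction of -16.6 kcal/mol leads from this step's reaction energy of 11.6 kcal/mol in electronic energy to -5.0 kcal/mol in free energy. -14.3 kcal/mol is the entropy term by itself: splitting one molecule into two trades vibration for translation and rotation; beside the entropy term stands -2.3 kcal/mol of zero-point energy and thermal enthalpy. For the 8,144 computed steps of whatever class in which one molecule becomes two, the largest with 24 non-hydrogen atoms, around a median of -15.1 kcal/mol, four in five of the corrections lie from -17.1 kcal/mol to -13.3 kcal/mol; for a similar step of a class not counted here: take 15.1 kcal/mol off its electronic reaction energy; margin 2.0 kcal/mol. That margin comes from the steps counted, most of which lose a small molecule, and does not hold for every class: many steps that split a molecule take off about 18 kcal/mol. For the 326 steps counted in this class alone the correction has a median of -16.3 kcal/mol and spans -17.0 kcal/mol to -15.7 kcal/mol in four cases of five; the step told here stands inside that range. The class's rule gives a further step's reaction energy in free energy as its electronic reaction energy less 16.3 kcal/mol, give or take 0.7 kcal/mol, as far as that range reaches from the median; such a margin covers the correction alone and says nothing of how accurate either reaction energy is. This step by the coarser rule: -3.5 kcal/mol, against -5.0 kcal/mol from the calculation, a gap of 1.5 kcal/mol, inside that rule's margin of 2.0 kcal/mol. The class's rule yields 11.6 kcal/mol less 16.3 kcal/mol, that is -4.7 kcal/mol, and leaves 0.3 kcal/mol to the computed -5.0 kcal/mol: inside the class's margin of 0.7 kcal/mol; of the two the class's rule lands nearer. Oxidised sulfur needs a larger basis than def2-SVP. B3LYP-D3(BJ)/def2-SVP puts this step's electronic reaction energy too high: on the same geometries ωB97M-V/def2-TZVP gives +6.3 kcal/mol.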